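Let us start with what the drawing gives us. On the board we have the azide `C=C[N:9]=[N+:7]=[N-:2]`, with a vinyl group on N9, N7 in the middle and N2 at the open end. Beside it we put the alkyne `CC(=O)OC[C:6]#[C:3]C`, where C3 carries a methyl group and C6 carries an acetoxymethyl group.

We can join these two molecules in two orientations. On path 1, `C=C[N:9]=[N+:7]=[N-:2].CC(=O)OC[C:6]#[C:3]C>>C=C[n:9]1[n:7][n:2][c:6](COC(C)=O)[c:3]1C`, N9-C3 forms and N2-C6 forms. On path 2, `C=C[N:9]=[N+:7]=[N-:2].CC(=O)OC[C:6]#[C:3]C>>C=C[n:9]1[n:7][n:2][c:3](C)[c:6]1COC(C)=O`, N9-C6 forms and N2-C3 forms. We read the products straight off the board: `C=C[n:9]1[n:7][n:2][c:6](COC(C)=O)[c:3]1C` has the methyl group on the ring carbon next to the vinyl-bearing N9, and `C=Cn1nnc(C)c1COC(C)=O` has the acetoxymethyl group there. Both products are five-membered rings with three nitrogens in a row.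

What would one expect from these structures alone? The forecaster reasoned that both partners would be only weakly polarised. It expected that the two transition states would lie close in energy. The forecaster argued that the acetoxymethyl arm beside the vinyl group on N9 would cost a little on path 2. The forecaster reasoned that N2 would pair on path 1 with a slightly electron-poorer C6, and that this would point the same way, though it was probably mistaken about C6, as the electron-poorer alkyne carbon is more likely C3. The forecaster judged that path 1 would have the lower barrier.

Here the level is ωB97M-V/def2-TZVP//B3LYP-D3(BJ)/def2-SVP in the gas phase, energies are told in electronic energy and a barrier is measured from the separated molecules, save where something else is named. Now the barriers: the blind forecast that path 1 would have the lower barrier does not hold: the barrier in electronic energy above the separated molecules at ωB97M-V/def2-TZVP//B3LYP-D3(BJ)/def2-SVP in the gas phase on path 1, 19.6 kcal/mol, and that on path 2, 20.5 kcal/mol, are about the same.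

Written as one gap, the barrier in electronic energy above the separated molecules at ωB97M-V/def2-TZVP//B3LYP-D3(BJ)/def2-SVP in the gas phase of path 2 and that of path 1 lie 0.9 kcal/mol apart, which counts as about the same. Path 1 and path 2 lie too close to name a winner.

Let us walk up to each saddle point and look at the structures there. The charges are IAO charges and the bond orders are of Wiberg's kind, in the IAO basis, at B3LYP-D3(BJ)/def2-SVP. The transition state is early in both paths. We take the two forming bonds on each path in turn. At the transition state of path 1, N2-C6 and N9-C3 are about equally far along, and N2-C3 and N9-C6 are about equally far along at the transition state of path 2. Stepping back to compare the two saddle points as wholes, the two paths are about the same in the mean share of their change in bond order that the two forming bonds have made, the charge on N9, the charge on N2 and the synchronicity, all at the transition state.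

Where can we still tell the two apart? Let us read the alkyne carbons. On path 1 we find C3 with a charge of 0.02 e at the transition state of path 1 beside C6 with a charge of -0.08 e. On path 2 the pair shows C6 with a charge of -0.03 e at the transition state of path 2 beside C3 with a charge of -0.03 e.

Beyond the saddle points lie the two products we drew at the start, and the reaction energy in electronic energy between the separate, relaxed molecules of the two sides at ωB97M-V/def2-TZVP//B3LYP-D3(BJ)/def2-SVP in the gas phase on path 1, -74.6 kcal/mol, is lower than that on path 2, -73.0 kcal/mol. We close by going back to the barriers with the method used for the geometries, where the barrier in electronic energy above the separated molecules at B3LYP-D3(BJ)/def2-SVP in the gas phase on path 1, 13.5 kcal/mol, and that on path 2, 14.3 kcal/mol, are about the same.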